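`C[N+:8](=[CH2:7])[CH2-:3].CO[C:5]#[CH:1]>>CO[C:5]1=[CH:1][CH2:7][N:8](C)[CH2:3]1`

`C=C/[CH:7]=[N+:8](/C)[CH2-:3].CO[C:5]#[CH:1]>>C=C[C@H:7]1[N:8](C)[CH2:3][C:5](OC)=[CH:1]1`

The two reactions shown share their class: either one, taken from left to right as drawn, is a 1,3-dipolar cycloaddition of an azomethine ylide to an alkyne.

Both the hydrogen member and the vinyl member start from the same alkyne, with a methoxy group on C5 and a hydrogen on C1, and in both the ylide has a methyl group on N8. The left-hand side of each reaction is two separate molecules: that alkyne and an open-chain ylide, with C7 doubly bonded to the positively charged N8 and the negative charge on the methylene carbon C3. The right-hand side of each is one neutral molecule, a five-membered ring of C1, C5, C3, N8 and C7. That right-hand side has two bonds that the left-hand side has not: C7-C1 and C3-C5. No bond between the labelled atoms is gone. C7-N8 drops to a single bond, and C1-C5, a triple bond on the left, is a double bond in the ring. The one change of group is on C7. In the hydrogen member that position carries hydrogen, and C7 is a methylene carbon on both sides. In the vinyl member a vinyl group stands there in its place: on the left on a carbon of the C7-N8 double bond, on the right on the ring carbon between N8 and C1. On each side it sits directly on an atom whose bonds change.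

The same structures, those optimised in the gas phase, are used in both media; only the medium changes; the reaction energies stay electronic and at B3LYP-D3(BJ)/def2-SVP; one definition serves both members: right-hand side less left-hand side, taken between the separate, relaxed molecules of the two sides; two reaction energies within 1.0 kcal/mol of each other are too close to call; otherwise the more negative one is named as the lower.

In the gas phase the hydrogen member shows a reaction energy of -95.9 kcal/mol, the vinyl member one of -87.5 kcal/mol, so that the hydrogen member lies 8.4 kcal/mol lower.

In a conductor-like polarizable continuum model of acetonitrile, -92.0 kcal/mol is computed as the reaction energy of the hydrogen member, -82.8 kcal/mol as that of the vinyl member, so that the hydrogen member lies 9.2 kcal/mol lower.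

On paper, the vinyl member's reaction forwards and the hydrogen member's backwards add up to an exchange, whose energy is the vinyl member's reaction energy less the hydrogen member's.

Putting the conductor-like model of acetonitrile in place of the gas phase shifts the hydrogen member's reaction energy by +3.9 kcal/mol and the vinyl member's by +4.7 kcal/mol; that takes the difference from +8.4 kcal/mol to +9.2 kcal/mol: a change of 0.8 kcal/mol.

For this class the count runs over 545 pairs, which draw on 374 reactions: 0.8 kcal/mol is the median size of a difference's change, 4.2 kcal/mol that of a reaction energy's shift; in eight pairs out of ten the change is 1.5 kcal/mol or less; of 468 pairs with a lower member in the gas phase, that member is still the lower in the conductor-like model of acetonitrile in 444, the other one in none, and the call is too close in 24; that count includes this pair.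

On a further pair from this class, take the difference in the conductor-like model of acetonitrile to be its value in the gas phase: within 1.5 kcal/mol of that value eight times out of ten; the ranking is kept in 444 of 468 ranked pairs; for a single reaction energy the median shift is 4.2 kcal/mol, two times the difference's 0.8 kcal/mol or more; the 1.5 kcal/mol reflects how the differences scatter, not how accurate the continuum model is.

The rule, applied to this pair, misses by 0.8 kcal/mol, within the 1.5 kcal/mol allowed; and the hydrogen member keeps the lower reaction energy from the gas phase to the conductor-like model of acetonitrile.

How often such an estimate holds was counted on some computed cases of the class; for further cases it may hold less often.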